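`N#C[C:5]#[N+:6][O-:1].COC[C:4]#[N:8]`

Student: How do these two molecules join into one ring, and how high is the barrier on the way?

Tutor: Two bonds have to be made, C5-N8 and O1-C4, and the change as drawn is `N#C[C:5]#[N+:6][O-:1].COC[C:4]#[N:8]>>COC[c:4]1[o:1][n:6][c:5](C#N)[n:8]1`. Nothing has to break outright: every pair of atoms bonded on the left stays bonded on the right. Start with the first molecule, `N#C[C:5]#[N+:6][O-:1]`. Its chain runs from O1, with a formal negative charge, to N6, with a formal positive charge, and on to C5, which is triple-bonded to N6 and also carries a cyano group. The second molecule is `COC[C:4]#[N:8]`. Here C4 is triple-bonded to N8, and C4 also carries a methoxymethyl group. On the left, neither molecule has a ring.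

Now join the ends: O1 goes to C4, and C5 goes to N8. That gives `COC[c:4]1[o:1][n:6][c:5](C#N)[n:8]1`, in which C4, O1, N6, C5 and N8 stand in a five-membered ring. Counting round the ring from C4, the atoms run O1, N6, C5, N8 and back to C4. C4 keeps its methoxymethyl group and C5 its cyano group. Two of the five ring bonds are the new ones; the other three, N6-O1, C5-N6 and N8-C4, join the same atoms on both sides of the arrow. N6-O1 and C5-N6 come from the first molecule, N8-C4 from the second.

As drawn, from left to right, this step is a 1,3-dipolar cycloaddition of a nitrile oxide to a cyano group.

Two conventions belong here. The setting, unless another is named: electronic energy, B3LYP-D3(BJ)/def2-SVP, the gas phase, with a barrier measured from the complex of the two partners. By bond order is meant the Wiberg bond order in the IAO basis.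

Now we can walk the path from the reactant end towards the product end, with our eyes on the new bonds. Where on the path does the transition state lie? The transition state comes at 28% of the stretch of the path in which the bonds change. The atoms to look at are C5 and N8, and O1 and C4: 28% of the way along the stretch of the path in which the bonds change, the electronic energy at B3LYP-D3(BJ)/def2-SVP in the gas phase lies 17.0 kcal/mol above the complex of the two partners; C5-N8 measures 1.99 Å (bond order 0.34), O1-C4 measures 2.29 Å (0.19).

How high is the barrier to that point? It comes out as a 17.0 kcal/mol barrier above the complex of the two partners, in electronic energy at B3LYP-D3(BJ)/def2-SVP in the gas phase. Right beside it stands an 18.2 kcal/mol barrier above the complex of the two partners, in electronic energy at ωB97M-V/def2-TZVP//B3LYP-D3(BJ)/def2-SVP in the gas phase.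

How far have the bond changes come at the transition state? Judged by how far the bond changes have come at the transition state, 22% on average (under 40% early, over 60% late), the transition state is early; the per cent of the stretch says where it lies on the way, which is another measure.

Do C5-N8 and O1-C4 change together or one after the other? Along the path C5-N8 changes before O1-C4. Bond by bond, C5-N8 reaches half of its change at 42% of the stretch of the path in which the bonds change, and O1-C4 reaches half of its change at 66% of that stretch. Along the path the bonds change in one stage.

Then read C5-N8 and O1-C4 again: 98% of the way along the stretch of the path in which the bonds change, the electronic energy at B3LYP-D3(BJ)/def2-SVP in the gas phase lies 35.0 kcal/mol below the complex of the two partners; C5-N8 measures 1.40 Å (bond order 1.17), O1-C4 measures 1.45 Å (1.04).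

From the point at 98% of that stretch the energy has 9.7 kcal/mol yet to fall to the minimum at the product end of the path. For the whole step the calculation finds a -44.7 kcal/mol reaction energy between the minima at the two ends of the path, in electronic energy at B3LYP-D3(BJ)/def2-SVP in the gas phase.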